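A: Read the drawn structures side by side. The hydrogen member is `C[N:9]([N:1]=[C:7]=O)[CH2:8]C`, and its product is `C[N:9]1[C:7](=O)[N:1]1[CH2:8]C`. N9 carries a methyl group, the carbon C8 and the nitrogen N1, and N1 is double-bonded to C7 of the isocyanate group.
B: And the methyl member?
A: That one is `C[N:9]([N:1]=[C:7]=O)[CH:8](C)C`, giving `C[N:9]1[C:7](=O)[N:1]1[CH:8](C)C`. The one change is on C8, where a hydrogen is replaced by a methyl group.
B: Which bonds must change between reactant and product?
A: N9-C7 forms, and a ring of three atoms closes with it. C8-N1 forms. C8-N9 breaks. The four reacting atoms make a ring at the saddle point.
B: Then the varied group sits on an atom that both gains and gives up a bond. What does that do to the barrier, and what to the two bonds at C8?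
A: A convention comes before any energy: barriers are counted from the reactant as the data set optimised it on its own; unless something else is named they are given in electronic energy, in the gas phase, at B3LYP-D3/TZVP.
A: The energies are the RGD1 data set's own, at B3LYP-D3/TZVP; the set assigned each saddle point to its reaction with a trained classifier and reports no path followed from any of them at a DFT level; bond orders and charges are ours, at B3LYP-D3(BJ)/def2-SVP on the data set's geometries.
B: Now the barrier.
A: The calculation gives this result: going from the hydrogen member to the methyl member lowers the barrier in electronic energy at B3LYP-D3/TZVP in the gas phase (above the reactant as the data set optimised it on its own) by 3.6 kcal/mol, from 87.3 kcal/mol to 83.7 kcal/mol.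
B: The bonds at C8 come next. How long is the breaking one at each saddle point?
A: For the breaking bond the calculation finds that C8-N9 at the transition state of the hydrogen member, 2.01 Å, is shorter than that bond at the transition state of the methyl member, 2.17 Å.
B: And the forming bond at the same carbon?
A: There the calculation finds that C8-N1 at the transition state of the methyl member, 2.20 Å, is longer than that bond at the transition state of the hydrogen member, 1.98 Å.
B: What of N9-C7, which does not touch C8?
A: On that, the two members are about the same in the N9-C7 distance and the mean share of their change in bond order that the three forming and breaking bonds have made, all at the transition state.
B: You mention shares of bond order. What kind of bond order?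
A: A note on the scheme: bond orders are Wiberg bond orders in the IAO basis, at B3LYP-D3(BJ)/def2-SVP on the data set's geometries.
B: Within each member, which bond has come further?
A: In the one, N9-C7 is further along than C8-N1 at the transition state of the hydrogen member, and at the transition state of the hydrogen member, N9-C7 is further along than C8-N9.
B: And in the other?
A: There N9-C7 is further along than C8-N1 at the transition state of the methyl member, and at the transition state of the methyl member, C8-N9 is further along than C8-N1.
B: How evenly do the bonds change?
A: By the calculation, the synchronicity at the transition state of the hydrogen member, 0.81, is larger than that at the transition state of the methyl member, 0.73.
B: Where does each saddle point stand between its two sides?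
A: By the calculation, the transition state is late in both members.
B: And the energy of the step itself?
A: The calculation finds that the reaction energy in electronic energy at B3LYP-D3/TZVP in the gas phase (between the molecules of the two sides, each as the data set optimised it on its own) for the methyl member, 18.4 kcal/mol, is lower than that for the hydrogen member, 20.7 kcal/mol.
B: Does the C8-N1 distance at the transition state go along with the barrier here?
A: In this pair the lower barrier in electronic energy at B3LYP-D3/TZVP in the gas phase goes with the longer C8-N1 distance at the transition state.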